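Two bonds have to break in `COc1ccc(-c2ccc(-[c:3]3[n:1][s:6][c:5](=O)[o:4]3)o2)cc1>>COc1ccc(-c2ccc([C:3]#[N+:1][S-:6])o2)cc1.O=[C:5]=[O:4]`, and they are C3-O4 and S6-C5. The step drawn here, read from left to right, is a loss of carbon dioxide from a 1,3,4-oxathiazol-2-one to a nitrile sulfide.

Let us walk through the structures, and you can follow with your pencil. What is the reactant? It is a chain of three rings: a benzene ring, a furan and, at the end, a five-membered heterocycle. Go round that heterocycle and you meet C3, N1, S6, C5 and O4, and O4 is bonded back to C3.

What sits on these atoms? C3 carries the furan, joined through a furan carbon that stands next to the furan oxygen. The other carbon beside that oxygen carries the benzene ring, and the benzene ring has a methoxy group at the para position. C5 carries a carbonyl oxygen outside the ring, so C5 is bonded to S6, to O4 and to that oxygen. N1 and S6 carry no substituent. O4 carries none either.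

Now cut the ring. C3-O4 breaks on one side of O4, and S6-C5 breaks on the far side of C5. What comes away? C5, O4 and the carbonyl oxygen leave as one small molecule, carbon dioxide. In it C5 has two oxygens, each drawn with a double bond, so C5-O4 rises to a double bond.

What stays behind? An open chain hangs on the furan, running from C3 through N1 to S6, with S6 at its end. C3-N1 is drawn as a triple bond in this product. N1 bears a formal positive charge, and S6 bears a formal negative charge. The furan, the benzene ring and the methoxy group are drawn the same on both sides of the arrow.

Do any atoms become newly joined? None do: each pair of atoms bonded in the products is already bonded in the reactant. One molecule goes in and two come out, and the step is written as a single passage over one saddle point.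

So where on the path does that saddle point lie, and how far have C3-O4 and S6-C5 each come when the path crosses it?

At B3LYP-D3(BJ)/def2-SVP in the gas phase: electronic energies, counted from the minimum at the reactant end of the path; a bond's progress is the share made of its change in Wiberg bond order between the path's two ends. The barrier comes to 34.4 kcal/mol, the reaction energy to +7.7 kcal/mol. At the saddle point C3-O4 measures 2.04 Å (bond order 0.27) and S6-C5 measures 2.14 Å (bond order 0.56). On the mean the two breaking bonds have come 59% of their way at the saddle point; the 44 steps of its class computed alike show a median of 62%, eight of ten between 61% and 63%: this step lies under the lower end of that span. Halved at the median of their reaction energies, +8.6 kcal/mol, these steps show a median of 62% at the saddle points of the less uphill half and of 62% in the other half: within a point of each other: in this class the two halves do not part; this step is of the less uphill half. Three classes computed alike, in the order of their median reaction energies, each with that median and with the median of how far the bonds have come at its saddle points: a Curtius rearrangement, 165 steps: -47.7 kcal/mol, 35%; a 1,3-dipolar cycloaddition of a sulfine (a thiocarbonyl oxide) to an alkene, 299 steps: -30.6 kcal/mol, 37%; this step's class, 44 steps: +8.6 kcal/mol, 62%. Of every 100 steps of this step's class 100 have the bond in C3-O4's place further along at the saddle point, 0 the one in S6-C5's place, and in 0 the two are level or no call can be made; in this step C3-O4 is the further along. On a next step of this step's class allow for one point to either side of the class's median: eight of ten or more of its steps lie within that. With the geometries unchanged, a better level, ωB97M-V/def2-TZVP, gives this step a barrier of 41.8 kcal/mol and a reaction energy of +17.6 kcal/mol. At ωB97M-V/def2-TZVP the median reaction energy for this step's class would be about +18 kcal/mol in place of +8.6 kcal/mol. At ωB97M-V/def2-TZVP the median reaction energy for the Curtius rearrangement would be about -56 kcal/mol in place of -47.7 kcal/mol. At ωB97M-V/def2-TZVP the median reaction energy for the 1,3-dipolar cycloaddition of a sulfine to an alkene would be about -27 kcal/mol in place of -30.6 kcal/mol.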